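`c1cc[c:7]([O:8][C:4](c2ccncc2)=[S:9])cc1`

The bond C7-S9 has to be made and the bond C7-O8 has to be broken in this reaction: `c1cc[c:7]([O:8][C:4](c2ccncc2)=[S:9])cc1>>c1cc[c:7]([S:9][C:4](c2ccncc2)=[O:8])cc1`. The step drawn here, read from left to right, is a 1,3 shift of an aryl group from oxygen to sulfur in O-aryl thiono compounds.

On the left stands a thionoester, `[S:9]=[C:4]([O:8][c:7]1ccccc1)c1ccncc1`. Its central carbon, C4, has three neighbours: S9 through a double bond, O8 through a single bond, and a carbon of a six-membered pyridine ring, the one para to the ring nitrogen. O8 is the bridging atom, bonded to C4 on one side and to C7 on the other. C7 belongs to a phenyl ring that carries no other substituent. It bears no hydrogen, its other two neighbours are ring carbons, and each of those carries one hydrogen. S9 on this side is bonded to C4 alone and is the terminal atom of the thiocarbonyl group.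

On the right stands a thioester, `[O:8]=[C:4]([S:9][c:7]1ccccc1)c1ccncc1`, an isomer of the molecule on the left. Here S9 is the bridging atom, bonded to C4 and to C7, and O8 is the terminal atom, bonded to C4 alone as a carbonyl oxygen. C7 passes from O8 to S9. O8-C4 rises to a double bond, and C4-S9 drops to a single bond. Neither molecule carries a formal charge on any atom.

All energies are electronic energies in the gas phase; reaction energies are differences between the reactant and the product, each at its lowest located minimum; both levels are run on one set of geometries, from B3LYP-D3(BJ)/def2-SVP. For this step the calculation gives a reaction energy of -9.6 kcal/mol at M06-2X/def2-TZVP and of -10.8 kcal/mol at ωB97M-V/def2-TZVP; the shift is -1.2 kcal/mol. In this class, with 253 steps counted, the median shift is -1.2 kcal/mol and eight of ten fall between -1.5 kcal/mol and -1.1 kcal/mol; this step, one of those counted, lies inside that span. For a further step in this class, take 1.2 kcal/mol off the value at M06-2X/def2-TZVP, and the result estimates that step's reaction energy at ωB97M-V/def2-TZVP, give or take 0.3 kcal/mol (how far that span reaches from its median); that margin is on the change of level alone. On this step -9.6 kcal/mol less 1.2 kcal/mol gives -10.8 kcal/mol, which is the value computed at ωB97M-V/def2-TZVP to the tenth; the rule aside, 1.2 kcal/mol separates the value at M06-2X/def2-TZVP from the value at ωB97M-V/def2-TZVP.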